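Methanol brings a hydroxyl group on a methyl carbon, and the imine brings a carbon-nitrogen double bond with a phenyl group on its nitrogen and a pyridine ring on its carbon: `[CH3:8][OH:3].c1ccc(/[N:5]=[CH:1]/c2cccnc2)cc1>>[CH2:8]=[O:3].c1ccc([NH:5][CH2:1]c2cccnc2)cc1`. The step drawn here, read from left to right, is an uncatalysed transfer of two hydrogens from an alcohol to an imine. In methanol, C8 bears O3 and three hydrogens, one of which is the named H8, and O3 bears H3. In the imine, N5 is double-bonded to C1 and is attached directly to the phenyl group. C1 carries one hydrogen and the pyridine ring, joined through the ring carbon that stands meta to the ring nitrogen. Each of these two rings has six members. All four structures are drawn without formal charges. H8 passes from C8 to C1: H8-C8 breaks and H8-C1 forms. H3 passes from O3 to N5: O3-H3 breaks and H3-N5 forms. C8-O3 rises to a double bond, and C1-N5 drops to a single bond. The products are formaldehyde and a secondary amine. In the amine, N5 carries the former H3, the phenyl group and C1, and C1 is a methylene carbon between N5 and the pyridine ring, with the former H8 as one of its two hydrogens. No structure was relaxed in a solvent model: each such model acts on the gas-phase geometries as they are; every barrier is taken from the separated molecules; every barrier here is an electronic energy at B3LYP-D3(BJ)/def2-SVP. In the gas phase this step's barrier is 20.1 kcal/mol; in a conductor-like polarizable continuum model of acetonitrile it is 21.7 kcal/mol; that makes a shift of +1.6 kcal/mol. With 167 steps of this class counted, eight of ten shifts lie from +0.6 kcal/mol to +1.9 kcal/mol, around a median of +1.3 kcal/mol; this step is one of the counted; it lies within that span. For a further step that belongs to this class, the barrier in the conductor-like model of acetonitrile is estimated as the one in the gas phase plus 1.3 kcal/mol, in most cases within 0.7 kcal/mol (so far does the span reach from its median); what the margin covers is the shift's spread among the counted steps, not a model's error; at 0.7 kcal/mol the margin is over half of the median's 1.3 kcal/mol: the rule says which way the barrier shifts rather than how far. Worked through for this step, 20.1 kcal/mol plus 1.3 kcal/mol equals 21.4 kcal/mol; the calculation in the conductor-like model of acetonitrile gives 21.7 kcal/mol, and that leaves 0.3 kcal/mol, inside the margin; the barrier in the gas phase, left as it is, lies 1.6 kcal/mol from the value computed in the conductor-like model of acetonitrile.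

How often such an estimate holds was counted on some computed cases of the class; for further cases it may hold less often.

This step's gas-phase barrier is better taken from ωB97M-V/def2-TZVP, which on the same geometries gives 30.7 kcal/mol.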